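`C[S:9][O:2][CH2:6][C:7]#[C:5]c1ccc(C#N)cc1`

In the reactant, S9 carries a methyl group and is joined through O2 to the methylene carbon C6. C6 stands next to C7, and the triple bond C5-C7 ends at C5, which bears a phenyl ring with a cyano group para to that bond. The whole change is drawn as `C[S:9][O:2][CH2:6][C:7]#[C:5]c1ccc(C#N)cc1>>C[S@@:9](=[O:2])[C:5](c1ccc(C#N)cc1)=[C:7]=[CH2:6]`.

The step drawn here, read from left to right, is a [2,3]-sigmatropic rearrangement of a propargylic sulfenate to an allenyl sulfoxide.

Comparing the two sides of the drawing, C5-S9 forms and C6-O2 breaks. C5-C7 drops to a double bond, C7-C6 rises to a double bond, and O2-S9 rises to a double bond. At the saddle point, the reacting atoms S9, O2, C6, C7 and C5 form a ring of five atoms. This saddle point and the minima on both sides were optimised at B3LYP-D3(BJ)/def2-SVP, and every other level here is a single point on those geometries. How high is the barrier at the level of the geometry? What does each single point give for this saddle point, and what reaction energy belongs to each level?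

Here the level is B3LYP-D3(BJ)/def2-SVP in the gas phase, energies are told in electronic energy and a barrier is measured from the reactant at its lowest located minimum, save where something else is named. The optimised saddle point carries a 21.1 kcal/mol barrier at B3LYP-D3(BJ)/def2-SVP in the gas phase, in electronic energy, above the reactant at its lowest located minimum. The first single point yields a 27.2 kcal/mol barrier at M06-2X/6-31G(d)//B3LYP-D3(BJ)/def2-SVP in the gas phase, in electronic energy, above the reactant at its lowest located minimum. The second yields a 21.4 kcal/mol barrier at ωB97M-V/def2-TZVP//B3LYP-D3(BJ)/def2-SVP in the gas phase, in electronic energy, above the reactant at its lowest located minimum.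

Now the step as a whole, from the sulfenate to the sulfoxide. The optimised minima give a reaction energy of 6.1 kcal/mol at B3LYP-D3(BJ)/def2-SVP in the gas phase, in electronic energy, between the reactant and the product, each at its lowest located minimum. The first single point assigns the step a reaction energy of 9.3 kcal/mol at M06-2X/6-31G(d)//B3LYP-D3(BJ)/def2-SVP in the gas phase, in electronic energy, between the reactant and the product, each at its lowest located minimum. The second assigns it a reaction energy of -2.7 kcal/mol at ωB97M-V/def2-TZVP//B3LYP-D3(BJ)/def2-SVP in the gas phase, in electronic energy, between the reactant and the product, each at its lowest located minimum.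

Last comes the barrier of each single point in turn, in the order used above. For the first, set against B3LYP-D3(BJ)/def2-SVP, M06-2X/6-31G(d)//B3LYP-D3(BJ)/def2-SVP raises the barrier, counted from the reactant at its lowest located minimum, by 6.1 kcal/mol; both barriers are in electronic energy in the gas phase. For the second, set against B3LYP-D3(BJ)/def2-SVP, ωB97M-V/def2-TZVP//B3LYP-D3(BJ)/def2-SVP moves the barrier, counted from the reactant at its lowest located minimum, by 0.3 kcal/mol: the two values count as about the same; both barriers are in electronic energy in the gas phase.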